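`Cl[C:3]#[N+:9][O-:8].N#CC[N:4]=[CH2:5]`

You begin with the ring of atoms in which the bonds change: at the saddle point of this step the reacting atoms form a ring of five, C3, N9, O8, C5 and N4. Here are the structures that supply those atoms: `Cl[C:3]#[N+:9][O-:8].N#CC[N:4]=[CH2:5]>>N#CC[N:4]1[C:3](Cl)=[N:9][O:8][CH2:5]1`. The step drawn here, read from left to right, is a 1,3-dipolar cycloaddition of a nitrile oxide to an imine.

What does each molecule bring? Take the left-hand molecule. It is a chain: a chlorine on C3, C3 joined to N9 by a triple bond, and N9 joined to O8 by a single bond. N9 carries a formal plus charge and O8 a formal minus charge. C3, N9 and O8 are the three atoms that this molecule puts into the ring.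

And the right-hand molecule? Its reacting bond is the double bond N4-C5. C5 is a methylene end with two hydrogens. N4 bears a methylene carbon, and that carbon carries a cyano group, which gives N4 a cyanomethyl group. The triple bond of the cyano group stands unchanged on both sides of the arrow.

Now, which bonds change? Two bonds form. C3-N4 joins the carbon of the nitrile oxide to the nitrogen of the imine, and O8-C5 joins the oxygen of the nitrile oxide to the methylene end. Notice the pairing as drawn: C3 goes with N4, O8 with C5. Of the bonds already there, C3-N9 drops to a double bond and N4-C5 drops to a single bond.

What is new in the product? It has a ring, closed by C3-N4 and O8-C5. C3 keeps its chlorine, N4 bears three single bonds, C5 stands between N4 and O8, and the formal charges on N9 and O8 are gone.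

Both barriers count from the separated molecules, at B3LYP-D3(BJ)/def2-SVP, with geometries and harmonic frequencies of that level, as ideal gases at 298.15 K and 1 atm each; in this class two molecules meet at the saddle point. A Gibbs free energy of activation adds to the electronic barrier the changes in zero-point energy, thermal enthalpy and, times minus the temperature, entropy. 4.8 kcal/mol in electronic energy, 18.7 kcal/mol in free energy: a correction of +13.9 kcal/mol. By itself the entropy term is +13.8 kcal/mol: two molecules that moved freely are one unit at the saddle point, and that motion is now vibration. 57 reactions counted for the class: a median correction of +13.4 kcal/mol, four in five between +11.7 kcal/mol and +14.5 kcal/mol; here it lies inside that range. What to try on a further reaction of the class: add 13.4 kcal/mol, allow a margin of 1.7 kcal/mol; at least four cases in five stayed inside that. For this reaction the sum is 18.2 kcal/mol, the computed barrier 18.7 kcal/mol: a gap of 0.5 kcal/mol, inside the margin.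

How often such an estimate holds was counted on some computed cases of the class; for further cases it may hold less often.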